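How high a barrier stands between these two molecules and the ring they can close? The drawing to work from: `C[N-:6][N+:7]#[C:2]C1CC1.C1C[C:8](=[O:1])C1>>C[N:6]1[N:7]=[C:2](C2CC2)[O:1][C:8]12CCC2`. As drawn, from left to right, this step is a 1,3-dipolar cycloaddition of a nitrile imine to a carbonyl group. Partner A is `C[N-:6][N+:7]#[C:2]C1CC1`, which bears C2, N6 and N7, and partner B is `[O:1]=[C:8]1CCC1`, which bears O1 and C8.

Start with what is on the page. Partner A has a short chain of three atoms, C2, N7 and N6. N6 carries a methyl group and the formal negative charge, N7 carries the formal positive charge, and C2 carries a cyclopropyl group. Partner B is a ketone in a four-membered ring, with C8 as its carbonyl carbon. Two bonds form, C2-O1 and N6-C8, and they close a five-membered ring of N6, N7, C2, O1 and C8. C8 ends up shared between that new ring and the four-membered ring. O1-C8 drops to a single bond. C2-N7 is drawn triple on the left and double on the right.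

That leaves plain questions. How far along are the two new bonds when the system reaches the top? Which partner hands over electrons? What does the bending cost?

The optimised structure has 2.12 Å for C2-O1 and 2.12 Å for N6-C8 at the transition state. In the product those bonds end up as C2-O1 at 1.37 Å at the product end of the path and N6-C8 at 1.46 Å. This is an early transition state, and the path runs in one stage. By bond order is meant the Wiberg bond order in the IAO basis, by charge the IAO charge, at B3LYP-D3(BJ)/def2-SVP. The new bonds appear as C2-O1 with a bond order of 0.23 at the transition state and N6-C8 with a bond order of 0.36. C2-O1 stands at 22% of its change in bond order, and N6-C8 stands at 35% of its change in bond order. The two forming bonds have made 29% of their change in bond order on average. Among the bonds already in place, the same structure has C2-N7 with a bond order of 2.17, O1-C8 with a bond order of 1.56 and N6-N7 with a bond order of 1.28.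

Now the electrons. Partner A has given up 0.20 e of charge at the transition state, and partner B has taken up 0.20 e of charge at the transition state. Unless something else is named, an energy here is an electronic energy at ωB97M-V/def2-TZVP on geometries from B3LYP-D3(BJ)/def2-SVP in the gas phase and a barrier is counted from the separated molecules. On the orbital side, the gap from the HOMO of partner A to the LUMO of partner B at B3LYP-D3(BJ)/def2-SVP, 4.9 eV, is smaller than the gap from the HOMO of partner B to the LUMO of partner A at B3LYP-D3(BJ)/def2-SVP, 6.5 eV.

Next, the price of getting both molecules into shape. The electronic distortion energy of partner B at B3LYP-D3(BJ)/def2-SVP in the gas phase, 9.5 kcal/mol, is smaller than that of partner A, 18.2 kcal/mol. Set against that cost is an electronic interaction energy of -27.2 kcal/mol between the two distorted partners at the transition state at B3LYP-D3(BJ)/def2-SVP in the gas phase.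

So how high is the climb? The calculation gives a 2.9 kcal/mol barrier in electronic energy above the separated molecules at ωB97M-V/def2-TZVP//B3LYP-D3(BJ)/def2-SVP in the gas phase. And where does the step end? For the finished ring, the computed result is a reaction energy that comes to -57.5 kcal/mol in electronic energy between the separate, relaxed molecules of the two sides at ωB97M-V/def2-TZVP//B3LYP-D3(BJ)/def2-SVP in the gas phase.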